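The reactant `CC(=O)[N:6](N)[CH2:7][OH:1]` carries three groups on N6: an acetyl group, an amino group and the carbon C7. C7 in turn holds the hydroxyl oxygen O1 and two hydrogens, of which H7 is the one that moves. In the labelled form the step is `CC(=O)[N:6](N)[CH2:7][OH:1]>>[H]/[C-:7]=[N+:6](\N)C(C)=O.[OH2:1]`. Both bonds that break sit on the same carbon: C7-O1 breaks and C7-H7 breaks, while O1-H7 forms, so water leaves. The three reacting atoms C7, O1 and H7 form a ring of three atoms at the transition state. The product `[H]/[C-:7]=[N+:6](\N)C(C)=O` is drawn with a formal negative charge on C7 and a formal positive charge on N6, joined by a double bond.

What would one expect from these structures alone? The forecaster reasoned that the lone pair on N6 would support the carbon left behind, and it thought that the acetyl group would compete for that same pair. The product was therefore expected to lie high above the reactant, so the transition state should be late. On the motion of the bonds, the forecaster argued that the nitrogen lone pair could push the hydroxyl group out. The carbon-oxygen bond should then stretch first, and the oxygen would only afterwards swing toward H7 and take it from the carbon. The forecaster pictured a single saddle point with two stages around it, the approach being expected to consist of carbon-oxygen stretching and the exit of hydrogen transfer. The forecaster held that the hydrogen would move with poor geometry and that the help from nitrogen would reduce the cost only to a limited degree; the barrier was expected to be large.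

Two conventions are needed to follow the path. For the energies, energies are given in electronic energy at B3LYP-D3(BJ)/def2-SVP in the gas phase, unless something else is named, and a barrier is counted from the minimum at the reactant end of the path. For the bonds, by bond order is meant the Wiberg bond order in the IAO basis.

The place to look at the start of the stretch is the triangle of C7, O1 and H7, and in particular how far the oxygen stands from the hydrogen that it will take. The calculation gives that at 1% of the stretch of the path in which the bonds change the electronic energy at B3LYP-D3(BJ)/def2-SVP in the gas phase is 24.5 kcal/mol above the minimum at the reactant end of the path, with O1-H7 at 2.16 Å (bond order 0.01), C7-H7 at 1.09 Å (0.94), C7-O1 at 1.72 Å (0.83).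

The next question is where the top of the path lies. According to the calculation, the transition state lies at 61% of the stretch of the path in which the bonds change. The climb to it comes out as a 67.8 kcal/mol barrier in electronic energy above the minimum at the reactant end of the path at B3LYP-D3(BJ)/def2-SVP in the gas phase. On the same geometries the second method gives a 71.3 kcal/mol barrier in electronic energy above the minimum at the reactant end of the path at ωB97M-V/def2-TZVP//B3LYP-D3(BJ)/def2-SVP in the gas phase. On the height, the blind forecast of 68.0 kcal/mol for the barrier in electronic energy above the minimum at the reactant end of the path at B3LYP-D3(BJ)/def2-SVP in the gas phase came out 0.2 kcal/mol too high, which counts as a hit. On the position of the saddle point, the blind forecast that the transition state would be late does not hold: judged by how far the bond changes have come, the transition state is central.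

At the saddle point the two bonds to H7 can be set side by side: at the transition state, C7-H7 and O1-H7 are about equally far along.

Beyond the top, what remains to be looked at is whether water has taken shape and what still ties it to C7. The calculation shows that at 97% of the stretch of the path in which the bonds change the electronic energy at B3LYP-D3(BJ)/def2-SVP in the gas phase is 58.2 kcal/mol above the minimum at the reactant end of the path, with O1-H7 at 0.99 Å (bond order 0.73), C7-H7 at 1.73 Å (0.16), C7-O1 at 2.38 Å (0.17).

Two questions about the course of the bond changes are left. On the sequence, the blind forecast that C7-O1 would change before C7-H7 along the path has the numbers leaning for it: they put C7-O1 ahead at the start of the stretch, though not by enough on every measure for a firm call. On the shape of the path, the forecast that the path would run in two stages does not hold: along the path the bonds change in one stage.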